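`C[CH:3]=[C:6]=O.Clc1ccccc1[CH:9]=[O:2]>>C[C@@H:3]1[C:6](=O)[O:2][C@@H:9]1c1ccccc1Cl`

`C[CH:3]=[C:6]=O.Fc1cc(F)cc([CH:9]=[O:2])c1>>C[C@H:3]1[C:6](=O)[O:2][C@H:9]1c1cc(F)cc(F)c1`

One class holds both reactions shown: taken from left to right as drawn, either one is a [2+2] cycloaddition of a ketene with a carbonyl compound to a beta-lactone.

The single change between the two structures is the aryl group on C9: a 2-chlorophenyl group in the 2-chlorophenyl member, a 3,5-difluorophenyl group in the 3,5-difluorophenyl member. On the left-hand side of each reaction stand two molecules: the ketene, in which C3 is doubly bonded to C6, and an aromatic aldehyde, in which C9 is doubly bonded to O2. On the right-hand side stands one molecule, built on a four-membered ring of C3, C6, O2 and C9. That side has two new bonds, C3-C9 and C6-O2. C3-C6 drops to a single bond, and C9-O2 drops to a single bond. On both sides the aryl group stands directly on C9, an atom whose bonds change: on the left-hand side C9 is the aldehyde carbon, on the right-hand side a ring atom bonded to C3 and O2. The halogens stand on the aryl ring, away from the atoms whose bonds change. In the 2-chlorophenyl member the chlorine is on the ring carbon next to the one bonded to C9; in the 3,5-difluorophenyl member each fluorine is two ring bonds from that carbon.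

Neither kind of energy has structures of its own: structures and harmonic frequencies are those of B3LYP-D3(BJ)/def2-SVP; lower means further towards the negative; at 1.0 kcal/mol or less apart, two reaction energies are too close to call; the four reaction energies are computed at B3LYP-D3(BJ)/def2-SVP for the gas phase; one definition serves both members: right-hand side less left-hand side, taken between the separate, relaxed molecules of the two sides; free energy is meant at 298.15 K, with each molecule as an ideal gas at 1 atm; both reactions join two molecules into one; the entropy lost with the free motion of two molecules enters only the free energy, with a plus sign.

The 2-chlorophenyl member's reaction energy in electronic energy amounts to -33.2 kcal/mol, the 3,5-difluorophenyl member's to -30.7 kcal/mol; the difference comes to 2.5 kcal/mol, and the lower value belongs to the 2-chlorophenyl member.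

For the reaction energy in free energy the calculation returns -15.1 kcal/mol for the 2-chlorophenyl member and -13.1 kcal/mol for the 3,5-difluorophenyl member; the two differ by 2.0 kcal/mol, with the 2-chlorophenyl member the lower.

The difference, the 3,5-difluorophenyl member's reaction energy less the 2-chlorophenyl member's, is itself a reaction energy: that of a formal exchange, the 3,5-difluorophenyl member's reaction run forwards and the 2-chlorophenyl member's run backwards.

On going from electronic energy to free energy the reaction energy of the 2-chlorophenyl member shifts by +18.1 kcal/mol, the one of the 3,5-difluorophenyl member by +17.6 kcal/mol; with its sign, the difference is +2.5 kcal/mol before and +2.0 kcal/mol after the change, 0.5 kcal/mol apart.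

From 357 reactions of this class 461 pairs were formed and counted: 0.3 kcal/mol is the median size of a difference's change, 18.1 kcal/mol that of a reaction energy's shift; in eight pairs out of ten the change is 0.7 kcal/mol or less; for the 393 pairs that can be ranked in electronic energy, the ranking in free energy is the same in 378, reversed in none and too close to call in 15; that count includes this pair.

For a pair of the class that was not counted, take the difference in free energy to be its value in electronic energy: within 0.7 kcal/mol of that value eight times out of ten; in 378 of the 393 ranked pairs the lower member stays the same; single reaction energies are shifted at least twice as much, 18.1 kcal/mol against 0.3 kcal/mol in the median; whether the harmonic treatment is right in itself, these counts do not say.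

For this pair the rule is off by 0.5 kcal/mol, a miss within the 0.7 kcal/mol that covers eight pairs in ten; the 2-chlorophenyl member stays the lower member, in electronic energy and in free energy.

How often such an estimate holds was counted on some computed cases of the class; for further cases it may hold less often.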